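Exam question: which bonds have to be made and broken in `CC(=O)O[C@H]1C[C@@H:3]2[CH:4]=[N:9][C@@:2]1(C)[N:7]=[N:5]2>>CC(=O)O[C@H]1C[CH:3]=[CH:4][N:9]=[C:2]1C.[N:5]#[N:7]`, and which molecules stand on each side?

The step drawn here, read from left to right, is a retro-Diels-Alder loss of dinitrogen from the bridged adduct of an azine and an alkene or allene.

Answer: two bonds break, C2-N7 and N5-C3, and every bond on the product side joins atoms that are already joined in the reactant. The reactant is one bicyclic molecule: a six-membered ring of five carbons and N9, in which C4 and N9 share a double bond, with C2 and C3 as bridgeheads spanned by a two-atom bridge of N7 and N5. Those two nitrogens share a double bond in the reactant. The product side holds two molecules. One is dinitrogen, built from N5 and N7, with a triple bond between them. The other is the six-membered ring, now without its bridge: in it C3-C4 rises to a double bond, C2-N9 rises to a double bond, and C4-N9 drops to a single bond. C2 bears a methyl group and C3 a hydrogen. The ring carbon next to C2 bears the acetoxy group, and the methylene group stands next to C3. C2 and C3 are drawn as stereocentres in the reactant and as carbons of ring double bonds in the product.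

Throughout this class one molecule becomes two; both reaction energies are taken between the separate, relaxed molecules of the two sides, the reactant side's energy being taken off the product side's; a single level serves throughout, B3LYP-D3(BJ)/def2-SVP in the gas phase, for geometries and harmonic frequencies too; free energies are for ideal gases at 298.15 K, each species at 1 atm. In electronic energy the reaction energy is -32.2 kcal/mol, in free energy -47.3 kcal/mol: this step's correction comes to -15.1 kcal/mol. -12.9 kcal/mol is the entropy term by itself: splitting one molecule into two trades vibration for translation and rotation; beside the entropy term stands -2.2 kcal/mol of zero-point energy and thermal enthalpy. Across all classes, over 8,144 computed steps in which one molecule becomes two (none larger than 24 non-hydrogen atoms), the median correction is -15.1 kcal/mol, four in five from -17.1 kcal/mol to -13.3 kcal/mol; a step of an unknown class can go by this: take 15.1 kcal/mol off its electronic reaction energy, give or take 2.0 kcal/mol. The margin is too narrow for some kinds of splitting, though, which take off about 18 kcal/mol. Set apart as this class, 538 counted steps show a median correction of -15.3 kcal/mol, with -15.8 kcal/mol to -14.9 kcal/mol for four in five; this step's own correction lies inside that range. To estimate the reaction energy in free energy of a further step of this class, take 15.3 kcal/mol off its electronic reaction energy and allow 0.5 kcal/mol, that range's farthest reach from its median; neither margin says how accurate a reaction energy is at this level: each measures the spread of the correction. For this step the coarser estimate, -47.3 kcal/mol, meets the computed value to the tenth. The class's rule on this step: -32.2 kcal/mol less 15.3 kcal/mol gives -47.5 kcal/mol, 0.2 kcal/mol from the computed -47.3 kcal/mol, inside the class's margin of 0.5 kcal/mol; the nearer estimate is the coarser one.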